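Take the drawing and look at which groups sit on the reacting atoms: `CS[C:8](=[S:3])[O:4][c:7]1ccc(-c2cccnc2)cc1>>CS[C:8]([S:3][c:7]1ccc(-c2cccnc2)cc1)=[O:4]`. As drawn, from left to right, this step is a 1,3 shift of an aryl group from oxygen to sulfur in O-aryl thiono compounds.

What do you have on the left? C8 is a thiocarbonyl carbon with three partners: S3 by a double bond, O4 by a single bond, and the sulfur of a methylthio group by a single bond. S3 has C8 as its sole partner. O4 has two neighbours, C8 and C7. And what is C7? It is a carbon of a benzene ring, and it bears no hydrogen. The ring position para to C7 carries a pyridine ring, bound through a carbon with one ring carbon between it and the ring nitrogen. You can read the reacting atoms as a chain of four: C7, O4, C8, S3.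

Now the right side. Which atom carries the aryl group here? S3 does: it holds C7 and C8, each by a single bond. O4 has C8 as its sole partner, by a double bond. C8 is a carbonyl carbon here, with the methylthio group on it. The chain of four now runs C7, S3, C8, O4. Both molecules are neutral as drawn, and they are isomers.

Which bonds change? C7-S3 is the new bond on the product side, and C7-O4 is gone. O4-C8 rises to a double bond. C8-S3 drops to a single bond.

By reaction energy is meant the difference between the reactant and the product, each at its lowest located minimum; the comparison is of electronic energies in the gas phase; the geometries come from B3LYP-D3(BJ)/def2-SVP and stay the same at both levels. This step's reaction energy reads -13.9 kcal/mol at M06-2X/def2-TZVP and -14.9 kcal/mol at ωB97M-V/def2-TZVP; the shift is -1.0 kcal/mol. Over 253 counted steps of this class, the median shift is -1.2 kcal/mol and eight of ten fall between -1.5 kcal/mol and -1.1 kcal/mol; this step is among those counted and lies over that span. Given a further step of the class, its reaction energy at M06-2X/def2-TZVP less 1.2 kcal/mol stands for the one at ωB97M-V/def2-TZVP, give or take 0.3 kcal/mol, that span's farthest reach from its median; the margin is on the shift between the two levels alone, not on how accurate either level is. Worked on this step, -13.9 kcal/mol less 1.2 kcal/mol makes -15.1 kcal/mol, against -14.9 kcal/mol at ωB97M-V/def2-TZVP, a gap of 0.2 kcal/mol, inside the margin; without the median shift the two values lie 1.0 kcal/mol apart; since the margin is the span's longer side, a step beyond the end nearer the median can still lie inside it.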